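`CO[C@H:7]1[C:9](=O)[CH:3]=[C:4]1C1CC1`

Let us look at what is on the board. We have a four-membered carbon ring made of C7, C9, C3 and C4. C7 is a stereocentre in the ring, with a methoxy group and one hydrogen on it. C9, its neighbour, is a carbonyl carbon. C3, next along the ring, carries one hydrogen and is joined by a double bond to C4. C4 carries a cyclopropyl group and is bonded to C7, which completes the ring. So the methoxy group stands on one end of the C9-C7 bond, the carbonyl oxygen stands on the other, and the cyclopropyl group sits next door on C4.

The step as drawn is `CO[C@H:7]1[C:9](=O)[CH:3]=[C:4]1C1CC1>>CO/[CH:7]=[C:4](\C1CC1)[CH:3]=[C:9]=O`. The step drawn here, read from left to right, is an electrocyclic ring opening of a cyclobutenone to a vinylketene.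

Reading the two sides against each other, C9-C7 breaks. C9-C3 rises to a double bond and C4-C7 rises to a double bond, while C3-C4 drops to a single bond. On the right we can read one open chain of C7, C4, C3 and C9, with the methoxy group still on C7, the cyclopropyl group still on C4 and the oxygen still on C9.

Before any number comes in, let us hear what a forecaster would make of these structures. The forecaster reasoned that the breaking sigma bond and the pi system would change together in a single transition state. The forecaster thought that nothing here pointed to an intermediate, and it concluded that the path should be one continuous stage. The forecaster reasoned that the methoxy group on C7 should rotate outward as the bond lengthens, and that its lone pair should feed into the breaking bond. That outward turn should lower the barrier relative to the unsubstituted ring, and the cyclopropyl group on C4 should add further help. The forecaster judged the opening to be roughly thermoneutral to mildly uphill, and it concluded that the transition state should be central.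

Now we walk the path from the reactant end toward the product end, and we need two conventions on the board. What follows is electronic energy at B3LYP-D3(BJ)/def2-SVP in the gas phase wherever nothing else is named, with each barrier counted from the minimum at the reactant end of the path. Bond orders are Wiberg bond orders in the IAO basis.

The bond to watch is C9-C7, the one that breaks, and the numbers to write beside it are its length and its bond order. Let us stop at a point on the climb and read them there. 23% into the stretch of the path in which the bonds change, the electronic energy at B3LYP-D3(BJ)/def2-SVP in the gas phase stands at 10.7 kcal/mol above the minimum at the reactant end of the path; C9-C7 is 1.72 Å long (bond order 0.79).

Where along that stretch does the top of the climb lie? The transition state comes at 60% of the stretch of the path in which the bonds change. What does C9-C7 look like at that top? 60% into the stretch of the path in which the bonds change, the electronic energy at B3LYP-D3(BJ)/def2-SVP in the gas phase stands at 20.9 kcal/mol above the minimum at the reactant end of the path; C9-C7 is 2.09 Å long (bond order 0.41). And where does this bond pass the middle of its change? C9-C7 reaches half of its change at 57% of the stretch of the path in which the bonds change.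

How high is the top, then? The climb comes out as a 20.9 kcal/mol barrier in electronic energy above the minimum at the reactant end of the path at B3LYP-D3(BJ)/def2-SVP in the gas phase. Beside it we write a 24.7 kcal/mol barrier in electronic energy above the minimum at the reactant end of the path at ωB97M-V/def2-TZVP//B3LYP-D3(BJ)/def2-SVP in the gas phase. The blind forecast of 26.0 kcal/mol for the barrier in electronic energy above the minimum at the reactant end of the path at B3LYP-D3(BJ)/def2-SVP in the gas phase was 5.1 kcal/mol too high. On the position of the saddle point, the blind forecast that the transition state would be central holds: judged by how far the bond changes have come, the transition state is central.

In how many stages do the bonds change along this path? The forecast that the path would run in one stage holds: along the path the bonds change in one stage.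

We go over the top and down the far side to one more point. There we read C9-C7 again. 97% into the stretch of the path in which the bonds change, the electronic energy at B3LYP-D3(BJ)/def2-SVP in the gas phase stands at 8.9 kcal/mol above the minimum at the reactant end of the path; C9-C7 is 2.48 Å long (bond order 0.09). At 97% of that stretch the path is not yet at its end: the energy there lies 10.8 kcal/mol above the minimum at the product end of the path. The calculation gives a reaction energy of -1.9 kcal/mol in electronic energy between the minima at the two ends of the path at B3LYP-D3(BJ)/def2-SVP in the gas phase.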